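Bonds first, on the step that takes a ketone and an iridium hydride complex to an alcohol and an iridium amido complex: `O=C1CC[C:2](=[O:1])c2ccccc2N1Cc1ccncc1.[IrH+:7]<-1<-2<-3<-45(<-[NH2:3]CC[N:6]5S(C)(=O)=O)<-[c]5([c-]1(C)[c]2([c]3([c]54C)C)C)C>>O=C1CC[C@H:2]([OH:1])c2ccccc2N1Cc1ccncc1.[Ir+:7]<-1<-2<-3<-45([NH:3]CC[N:6]5S(=O)(=O)C)<-[c-]5([c]4([c]3([c]2(C)[c]15C)C)C)C`. By the drawing, C2-H7 and O1-H3 form while Ir7-H7 and N3-H3 break. The drawing shows a transfer of two hydrogens, one from iridium and one from nitrogen, to a carbonyl group. The carbonyl group that takes them is O1-C2, whose carbon is bonded to a benzene ring and to a methylene group of the lactam ring fused to that benzene. The lactam carbonyl stays as drawn, and the pyridylmethyl group on the lactam nitrogen stays as drawn too. The source of both energies and geometries is OrbMol v2, a neural network potential.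

Now the metal side of the drawing. At the start Ir7 carries pentamethylcyclopentadienyl and a mesylated ethylenediamine. An arrow marks a ligand atom that lends electrons to the metal, and neighbouring carbons with arrows are held side-on as one unit. Read that way, all the carbons of the ring ligand, each with its methyl group, make up one hold, while the diamine sits on Ir7 through N3 and N6. N3 is the amine nitrogen and carries H3, N6 is the sulfonamide nitrogen bonded to the sulfur, and H7 is the hydride on Ir7. In the product, C2 is a stereocentre carrying O1, the former H7, the benzene ring and the methylene group. A quick check on the bookkeeping: the whole is neutral, as the charges drawn on the metal and on its ring cancel.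

What does the drawing leave open? Do the two drawn molecules stay apart or sit together as partners? The two drawn molecules lie together as a single complex at the start and at the end. How does the aromatic ring on C2 sit relative to the ring ligand of Ir7? In the arrangement computed, the aromatic ring on C2 points away from the ring ligand of Ir7. And how far has each hydrogen travelled at the saddle point?

Take H7 and H3 on their way off the metal side. Ir7-H7 runs from 1.60 Å at the start to 1.89 Å at the saddle point, and N3-H3 moves from 1.02 Å at the start to 1.09 Å at the transition state. Then their new partners. C2-H7 moves from 1.30 Å in the transition state to 1.10 Å at the end, and at the end O1-H3 is 0.99 Å. No length is given for O1-H3 at the saddle point, where the method is less certain. The carbonyl group follows along: O1-C2 passes from 1.22 Å at the start to 1.30 Å in the transition structure and to 1.40 Å at the end. At the saddle point the angle Ir7-H7-C2 comes to 151°. Last, the chelate. Ir7-N3 is 2.15 Å at the start, 2.11 Å at the saddle and 2.00 Å at the end, and at the start Ir7-N6 is 2.16 Å, at the transition state 2.11 Å, at the end 2.01 Å.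

On to the energies. OrbMol v2 approximates ωB97M-V/def2-TZVPD; a small network trained at that level on similar steps corrected the electronic energies. Worth keeping in mind: zero-point energy is missing from the electronic energies, while a hydrogen moves in this step. Barriers count from the starting minimum, as gas-phase electronic energy. The path crosses a saddle point 18.6 kcal/mol above the start. The barrier is counted from one arrangement and conformer of the partners, and a lower one may exist. The second minimum sits 1.4 kcal/mol above the first, which leaves 17.2 kcal/mol for the reverse step.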